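Student: How far does the barrier of this step differ from one level of theory to another?

Tutor: Begin with the ring of atoms in which the bonds change, and read it off the reaction as drawn: `C=C[N:4]=[N+:2]=[N-:7].C[C:5](CO)=[CH2:3]>>C=C[N:4]1[N:2]=[N:7][C@@:5](C)(CO)[CH2:3]1`. The step drawn here, read from left to right, is a 1,3-dipolar cycloaddition of an azide to an alkene. The azide on the left brings N4, N2 and N7, and the alkene brings C3 and C5. N4 carries the vinyl group, C3 is the methylene end of the alkene, and C5 bears the methyl group and the hydroxymethyl group. Two bonds form, N4-C3 and N7-C5. C3-C5 drops to a single bond, and so does N4-N2. At the saddle point the reacting atoms form a ring of five atoms: N4, N2, N7, C5 and C3.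

The saddle point and the minima on both sides were optimised at B3LYP-D3(BJ)/def2-SVP, and each other level is a single point on those structures. What is open now? How high is the barrier at the level of the geometry itself? What reaction energy belongs to it? And what do the other levels give for these structures?

The setting, unless another is named: electronic energy, B3LYP-D3(BJ)/def2-SVP, the gas phase, with a barrier measured from the separated molecules. The climb to the saddle point comes out as a barrier of 12.3 kcal/mol at B3LYP-D3(BJ)/def2-SVP in the gas phase, in electronic energy, above the separated molecules. Between the two sides the calculation finds a reaction energy of -34.6 kcal/mol at B3LYP-D3(BJ)/def2-SVP in the gas phase, in electronic energy, between the separate, relaxed molecules of the two sides.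

Now the other levels, one at a time. The first keeps the basis set and leaves off the dispersion term. The saddle point here stands at a barrier of 18.8 kcal/mol at B3LYP/def2-SVP//B3LYP-D3(BJ)/def2-SVP in the gas phase, in electronic energy, above the separated molecules. The step as a whole comes with a reaction energy of -28.1 kcal/mol at B3LYP/def2-SVP//B3LYP-D3(BJ)/def2-SVP in the gas phase, in electronic energy, between the separate, relaxed molecules of the two sides. Going from B3LYP-D3(BJ)/def2-SVP to B3LYP/def2-SVP//B3LYP-D3(BJ)/def2-SVP, in electronic energy in the gas phase, raises the barrier, counted from the separated molecules, by 6.5 kcal/mol.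

The next level changes the basis set alone. With it, the climb comes out as a barrier of 11.4 kcal/mol at B3LYP-D3(BJ)/6-31G(d)//B3LYP-D3(BJ)/def2-SVP in the gas phase, in electronic energy, above the separated molecules. Across the whole step stands a reaction energy of -36.1 kcal/mol at B3LYP-D3(BJ)/6-31G(d)//B3LYP-D3(BJ)/def2-SVP in the gas phase, in electronic energy, between the separate, relaxed molecules of the two sides. Going from B3LYP-D3(BJ)/def2-SVP to B3LYP-D3(BJ)/6-31G(d)//B3LYP-D3(BJ)/def2-SVP, in electronic energy in the gas phase, moves the barrier, counted from the separated molecules, by 0.9 kcal/mol: the two values count as about the same.

The last level has another functional and another basis set as well. Its single point on the saddle point yields a barrier of 16.8 kcal/mol at PBE0-D3(BJ)/def2-TZVP//B3LYP-D3(BJ)/def2-SVP in the gas phase, in electronic energy, above the separated molecules. For the step as a whole it yields a reaction energy of -37.4 kcal/mol at PBE0-D3(BJ)/def2-TZVP//B3LYP-D3(BJ)/def2-SVP in the gas phase, in electronic energy, between the separate, relaxed molecules of the two sides. Going from B3LYP-D3(BJ)/def2-SVP to PBE0-D3(BJ)/def2-TZVP//B3LYP-D3(BJ)/def2-SVP, in electronic energy in the gas phase, raises the barrier, counted from the separated molecules, by 4.5 kcal/mol.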